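Question: how does the three-membered ring of `CC(=O)[N:6]1[O:5][CH:3]1N` open to `CC(=O)[N:6]([O-:5])[CH:3]=[NH2+]`, how stretched is the breaking bond at the saddle point, and how high is the barrier?

The forecaster could see the two drawn structures, the bonds that change, the method and the medium. It could see no length, no charge and no energy from the calculation. The drawings say this much. In the reactant N6, O5 and C3 make a ring of three atoms. N6 carries an acetyl group and C3 carries an amino group. In the product the ring is gone: C3-O5 breaks, O5 stays on N6 with a formal negative charge, and the amino nitrogen is drawn with a double bond to C3 and a formal positive charge. No bond forms.

The forecaster reasoned that the electron pair of the breaking bond would stay on the oxygen. It expected the lone pair of the amino nitrogen to help the carbon that is left behind. It mistakenly thought that the acetyl group would spread the negative charge on the other side, though no resonance form carries that charge from O5 into the carbonyl; it also thought that opening a small ring would add driving force. From this push and pull the forecaster concluded that the barrier should be neither small nor high. Against that, the forecaster argued that separating charge without a surrounding medium should cost energy. It therefore expected a transition state lying late, with the carbon-oxygen bond already stretched a good way beyond its ring value.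

Now the calculation, beginning with the geometry. The optimised reactant has C3-O5 measuring 1.44 Å at the reactant end of the path. The saddle point, where the reacting atoms C3 and O5 form a ring of three atoms with their shared neighbour N6, shows C3-O5 measuring 2.07 Å at the transition state. On that distance, the forecast of 2.05 Å for C3-O5 came out 0.02 Å too short, which counts as a hit.

The next thing to ask is how far the electrons have moved; here the bond orders are of Wiberg's kind, in the IAO basis and the charges are IAO charges, at B3LYP-D3(BJ)/def2-SVP. The saddle point has C3-O5 with a bond order of 0.32 at the transition state and C3-N6 with a bond order of 1.14. Along the path, C3-O5 stands at 86% of its change in bond order. The oxygen carries -0.38 e on O5 at the reactant end of the path and -0.58 e on O5 at the transition state. The carbon carries 0.28 e on C3 at the reactant end of the path and 0.25 e on C3 at the transition state. The path has a single stage. As to where the saddle point lies, the blind forecast that the transition state would be late holds: this is a late transition state.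

Last come the energies, for which barriers are counted from the minimum at the reactant end of the path; unless something else is named they are given in electronic energy, in the gas phase, at M06-2X/def2-TZVP//B3LYP-D3(BJ)/def2-SVP. Between its two ends the step has a reaction energy of -12.9 kcal/mol in electronic energy between the minima at the two ends of the path at M06-2X/def2-TZVP//B3LYP-D3(BJ)/def2-SVP in the gas phase. The climb to the saddle point comes out as a 26.2 kcal/mol barrier in electronic energy above the minimum at the reactant end of the path at M06-2X/def2-TZVP//B3LYP-D3(BJ)/def2-SVP in the gas phase. The blind forecast of 22.0 kcal/mol for the barrier in electronic energy above the minimum at the reactant end of the path at M06-2X/def2-TZVP//B3LYP-D3(BJ)/def2-SVP in the gas phase came out 4.2 kcal/mol too low.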